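What does the transition state look like when the substrate meets the cyclobutene, and how high is the barrier?

Let us begin with the drawing: `[n:8]1[c:4](C)[n:1][n:10][c:3]([n:5]1)-c1ccc(C(=O)NCCC(Nc2sc(cn2)SCc2oc(cn2)C(C)(C)C)=O)cc1.[CH:9]1=[CH:6]CC1>>n1c(oc(c1)C(C)(C)C)CSc1sc(NC(CCNC(=O)c2ccc(cc2)[C@@:3]23[N:5]=[N:8][C@:4](C)([N:1]=[N:10]3)[C@@H:6]3[C@H:9]2CC3)=O)nc1`. The substrate holds a six-membered ring with four nitrogens. Its ring carbons are C3 and C4. C3 is bonded to N5 and N10 and carries a benzene ring. C4 is bonded to N1 and N8 and carries a methyl group. The benzene ring bears a long chain with amide groups, a thiazole, a sulfide and an oxazole. The cyclobutene is a four-membered ring. Its double bond joins C6 and C9, and each of these carbons carries one hydrogen.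

Now ask which bonds must change. C3-C9 forms, and C4-C6 forms. In the product, C9-C6 falls to a single bond. N1-N10 and N5-N8 rise to double bonds. N10-C3, C3-N5, C4-N1 and C4-N8 drop to single bonds.

In kind, the step is a cycloaddition of an alkene to a tetrazine, as far as the bicycle that still holds nitrogen.

What should one expect from the structures? The forecaster had the drawings, the bonds that change, the method and what was asked, and no number. The forecaster reasoned that the aryl group would lower the acceptor orbital of the tetrazine and that the methyl group on C4 would slightly oppose this. The forecaster argued that a slightly raised alkene orbital would help too. It expected orbital attraction to offset part of the distortion cost. The forecaster expected a fairly symmetric transition state. The forecaster reasoned that any difference between the forming bonds would have to come from the tetrazine substituents. It thought that attack at C4 would push electron density through the ring toward C3, where the aryl group could stabilize it. It argued that bonding at C3 would interrupt the conjugation with the aryl ring. The forecaster concluded that C4-C6 should be shorter than C3-C9. Both geometries and energies were computed with the neural network potential OrbMol v2. The potential mimics ωB97M-V with def2-TZVPD. A small network trained on similar steps at the potential's target DFT level corrected geometries and energies alike.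

Now the transition state itself. The optimised structure shows lengths of 2.18 Å for C3-C9 and 2.11 Å for C4-C6 in the transition structure. The guess of 2.30 Å for C3-C9 is 0.12 Å longer than the calculated value. The forecast of 2.22 Å for C4-C6 is 0.11 Å longer than the calculated value.

Next, the bond orders. The charges and the Wiberg bond orders stem from GFN2-xTB. Read that way, the forming bonds show C3-C9 with a bond order of 0.27 in the transition structure and C4-C6 with a bond order of 0.31. The alkene bond appears as C9-C6 with a bond order of 1.52. Around C3 the ring shows N10-C3 with a bond order of 1.23 and C3-N5 with a bond order of 1.24. Around C4 it shows C4-N1 with a bond order of 1.22 and C4-N8 with a bond order of 1.23. The nitrogen-nitrogen bonds come to N1-N10 with a bond order of 1.55 and N5-N8 with a bond order of 1.54.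

That leaves your question about the height.

Counting starts at the isolated molecules, in gas-phase electronic energy. The reactants face a 7.5 kcal/mol barrier. The blind forecast of 9.0 kcal/mol for the barrier lies 1.5 kcal/mol over the calculated value. For the product side, the calculation shows a reaction energy of -30.7 kcal/mol between the separate, relaxed molecules of the two sides. The barrier belongs to one initial conformer.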